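Look for the bonds that have to be made and broken, label by label, in the reaction as drawn: `[CH2:8]=[S+:9][O-:4].C/[CH:3]=[CH:1]\c1cccc(C#N)c1>>C[C@@H:3]1[O:4][S:9][CH2:8][C@@H:1]1c1cccc(C#N)c1`. As drawn, from left to right, this step is a 1,3-dipolar cycloaddition of a sulfine (a thiocarbonyl oxide) to an alkene. Which bonds are new? There are two of them, C8-C1 and O4-C3.

Now take the partners one at a time. The sulfine is a chain of three heavy atoms: the methylene carbon C8, the sulfur S9 in the middle and the oxygen O4 at the other end. C8 is doubly bonded to S9, and S9 is singly bonded to O4. S9 carries a formal positive charge and O4 a formal negative one. What does C8 bear beyond S9? Two hydrogens.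

And the alkene? C3 bears a methyl group and a hydrogen, C1 bears a hydrogen and an aryl ring, and the two carbons share a double bond. As drawn, the methyl group and the ring stand cis across C1-C3. That ring is a benzene ring with a cyano group meta to the attachment of C1.

Which end goes where? C8 joins C1, the carbon with the ring, and O4 joins C3, the carbon with the methyl group. What becomes of the double bonds? C8-S9 drops to a single bond, and C1-C3 drops to a single bond. S9-O4 is drawn single on both sides of the arrow.

What is new in the product? A five-membered ring of C1, C3, O4, S9 and C8, free of formal charges, with C1 and C3 as stereocentres.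

And the transition state? In the calculation it is endo, and the reacting atoms there form a ring of five atoms.

The geometries come from B3LYP-D3(BJ)/def2-SVP; the barriers, electronic energies in the gas phase, count from the separated molecules. +8.2 kcal/mol: by so much this step's barrier moves from B3LYP-D3(BJ)/def2-SVP, 8.5 kcal/mol, to B3LYP-D3(BJ)/def2-TZVP, 16.7 kcal/mol. The 423 steps of its class computed alike show +9.3 kcal/mol in the median for that change, eight of ten between +7.8 kcal/mol and +11.0 kcal/mol: this step lies inside that span. In eight of ten or more of these steps the class's median, added to the barrier at B3LYP-D3(BJ)/def2-SVP, gave the barrier at B3LYP-D3(BJ)/def2-TZVP to within 1.7 kcal/mol: on a next step of the class computed alike allow for that much. For this step the sum is 17.8 kcal/mol and the barrier at B3LYP-D3(BJ)/def2-TZVP 16.7 kcal/mol: 1.1 kcal/mol apart, within the allowance.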